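The bonds that have to be made and changed are those of `[OH+]=C(/[CH:1]=[CH:6]/F)/[CH:5]=[CH:8]/C(F)(F)F>>OC1=[CH:5][C@@H:8](C(F)(F)F)[C@H:6](F)[CH+:1]1`. As drawn, from left to right, this step is a Nazarov cyclisation.

The reactant is a cation. Its central carbon carries no label; it bears a hydroxyl oxygen through a double bond, and the formal positive charge stands on that oxygen. Two alkenyl arms hang from the same central carbon. One arm starts at C1, which is joined to C6 by a double bond, and C6 carries a fluorine atom and a hydrogen. The other arm starts at C5, which is joined to C8 by a double bond, and C8 carries a trifluoromethyl group and a hydrogen. C1 and C5 each bear one hydrogen. Both double bonds are drawn trans, with the fluorine atom and the trifluoromethyl group each opposite the central carbon.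

One bond forms: C6-C8, between the two arm ends. No bond is drawn as breaking. C6-C1 drops to a single bond, and C5-C8 drops to a single bond.

The product holds a new five-membered ring, made of the central carbon, C5, C8, C6 and C1. A double bond now joins the central carbon to C5, and the oxygen is a plain hydroxyl group on a single bond. The formal positive charge now stands on C1. C6 and C8 are drawn as stereocentres, each with a defined configuration, and each keeps its own substituent and its hydrogen.

Barriers from the reactant at its lowest located minimum, in electronic energy, in the gas phase, on geometries optimised at B3LYP-D3(BJ)/def2-SVP. 23.0 kcal/mol at M06-2X/def2-TZVP, 22.1 kcal/mol at ωB97M-V/def2-TZVP: this step's barrier moves by -0.9 kcal/mol between the two. Of its class 130 steps are computed alike: for them that move has a median of -0.7 kcal/mol, and eight of ten lie between -1.4 kcal/mol and -0.2 kcal/mol: this step lies inside that span. In eight of ten or more of these steps the class's median, added to the barrier at M06-2X/def2-TZVP, gave the barrier at ωB97M-V/def2-TZVP to within 0.7 kcal/mol: on a next step of the class computed alike allow for that much. This step's own sum, 22.3 kcal/mol, misses its barrier at ωB97M-V/def2-TZVP by 0.2 kcal/mol: within the allowance; with nothing added the two barriers lie 0.9 kcal/mol apart; this step is itself among the 130 steps counted.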